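`N#CC[N:8]=[N+:5]=[N-:4].CO[C:2](C)=[CH2:9]`

Five atoms carry the change at the saddle point: N8, N5 and N4 of the azide and C2 and C9 of the alkene make up the ring of reacting atoms there. The azide `N#CC[N:8]=[N+:5]=[N-:4]` bears a cyanomethyl group on N8, and N4 is its free terminal nitrogen. The alkene `CO[C:2](C)=[CH2:9]` bears a methoxy group and a methyl group on C2, while C9 is an unsubstituted methylene end. In the step `N#CC[N:8]=[N+:5]=[N-:4].CO[C:2](C)=[CH2:9]>>CO[C@:2]1(C)[N:8](CC#N)[N:5]=[N:4][CH2:9]1` the bond N8-C2 forms and the bond N4-C9 forms. C2-C9 drops to a single bond, and so does N8-N5. The product `CO[C@@:2]1(C)[CH2:9][N:4]=[N:5][N:8]1CC#N` holds a nitrogen-nitrogen double bond between N5 and N4, and its substituted nitrogen is joined to the carbon that carries the methoxy and methyl groups.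

The saddle point and the minima on both sides were optimised at B3LYP-D3(BJ)/def2-SVP in the gas phase; every other level enters as a single point on those structures. How high is the barrier of this step, and by how much does the number differ from one level to another? As a convention, energies are given in electronic energy at B3LYP-D3(BJ)/def2-SVP in the gas phase, unless something else is named, and a barrier is counted from the separated molecules.

The shifts are taken from the geometry's own level. What is the share of the dispersion term? For this saddle point, at B3LYP-D3(BJ)/def2-SVP, in electronic energy, the D3(BJ) dispersion term lowers the barrier, counted from the separated molecules, by 7.7 kcal/mol. What does the change to the other level do? Here, going from B3LYP-D3(BJ)/def2-SVP to M06-2X/6-31G(d)//B3LYP-D3(BJ)/def2-SVP, in electronic energy in the gas phase, raises the barrier, counted from the separated molecules, by 3.9 kcal/mol.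

The barriers themselves stand in the same order of levels. The geometry's own level yields a 10.7 kcal/mol barrier in electronic energy above the separated molecules at B3LYP-D3(BJ)/def2-SVP in the gas phase. With the dispersion term left out, the calculation gives an 18.5 kcal/mol barrier in electronic energy above the separated molecules at B3LYP/def2-SVP//B3LYP-D3(BJ)/def2-SVP in the gas phase. The remaining single point comes out as a 14.6 kcal/mol barrier in electronic energy above the separated molecules at M06-2X/6-31G(d)//B3LYP-D3(BJ)/def2-SVP in the gas phase.

The reaction energies belong to the same three levels. For the closure of the ring of the product, the computed value is a -30.1 kcal/mol reaction energy in electronic energy between the separate, relaxed molecules of the two sides at B3LYP-D3(BJ)/def2-SVP in the gas phase. Next comes a -21.9 kcal/mol reaction energy in electronic energy between the separate, relaxed molecules of the two sides at B3LYP/def2-SVP//B3LYP-D3(BJ)/def2-SVP in the gas phase. The series closes with a -38.3 kcal/mol reaction energy in electronic energy between the separate, relaxed molecules of the two sides at M06-2X/6-31G(d)//B3LYP-D3(BJ)/def2-SVP in the gas phase. Outside that comparison, ωB97M-V/def2-TZVP, which benchmarks usually find more accurate, gives this step a barrier of 18.1 kcal/mol and a reaction energy of -32.9 kcal/mol on the same geometries.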